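Question: for the cycloaddition `C/[N+:8]([CH2-:4])=[CH:2]\C#N.CS(=O)(=O)/[CH:7]=[CH:3]/C>>CS(=O)(=O)[C@@H:7]1[CH2:4][N:8](C)[C@@H:2](C#N)[C@H:3]1C`, what does "the barrier" mean, and how does its value depend on how it is quoted?

Start with the structures as drawn. In `C/[N+:8]([CH2-:4])=[CH:2]\C#N` the nitrogen N8 carries a methyl group and a formal positive charge. C4 is an unsubstituted methylene end with the formal negative charge, and C2 bears a cyano group. In `CS(=O)(=O)/[CH:7]=[CH:3]/C` the methylsulfonyl group sits on C7 and a methyl group on C3. C2-C3 forms and C4-C7 forms in the same step, which closes the five-membered ring of `C[C@H]1[C@H](S(C)(=O)=O)CN(C)[C@H]1C#N`. The transition state has the exo shape.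

From these structures the forecaster reasoned that a reactive dipole meeting a good partner alkene should face no great climb. It thought that the methyl group on C3 would add some cost at C2-C3, and that the cyano group would temper the reactivity of the dipole. For the reaction energy, the forecaster argued that trading two pi bonds for two sigma bonds should release much energy. It expected the loss of the dipole's conjugation with the cyano group to take something away from that release.

A convention comes before any value: energies are given in electronic energy at ωB97M-V/def2-TZVP//B3LYP-D3(BJ)/def2-SVP in the gas phase, unless something else is named, and a barrier is counted from the separated molecules. The saddle point then shows a -5.7 kcal/mol barrier in electronic energy above the separated molecules at ωB97M-V/def2-TZVP//B3LYP-D3(BJ)/def2-SVP in the gas phase. The blind forecast of 12.0 kcal/mol for the barrier in electronic energy above the separated molecules at ωB97M-V/def2-TZVP//B3LYP-D3(BJ)/def2-SVP in the gas phase was 17.7 kcal/mol too high. Across the whole step the result is a -66.2 kcal/mol reaction energy in electronic energy between the separate, relaxed molecules of the two sides at ωB97M-V/def2-TZVP//B3LYP-D3(BJ)/def2-SVP in the gas phase. On this second quantity, the blind forecast of -40.0 kcal/mol for the reaction energy in electronic energy between the separate, relaxed molecules of the two sides at ωB97M-V/def2-TZVP//B3LYP-D3(BJ)/def2-SVP in the gas phase was 26.2 kcal/mol too high.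

Now the kind of energy, taken in turn. With vibrations in their ground state included, going from electronic energy to electronic energy with zero-point energy at B3LYP-D3(BJ)/def2-SVP in the gas phase raises the barrier, counted from the separated molecules, by 2.1 kcal/mol. The enthalpy of activation is the enthalpy of the transition state minus that of the starting molecules, thermal terms included. For this step it comes out as a -4.4 kcal/mol barrier in enthalpy above the separated molecules at ωB97M-V/def2-TZVP//B3LYP-D3(BJ)/def2-SVP in the gas phase. The free energy is the next kind, and here the same saddle point has a 9.9 kcal/mol barrier in free energy (harmonic, 1 atm) above the separated molecules at ωB97M-V/def2-TZVP//B3LYP-D3(BJ)/def2-SVP in the gas phase. Treating the low modes differently yields a 10.4 kcal/mol barrier in free energy (low modes after Grimme, 1 atm) above the separated molecules at ωB97M-V/def2-TZVP//B3LYP-D3(BJ)/def2-SVP in the gas phase. Changing the standard state leads to an 8.6 kcal/mol barrier in free energy (low modes after Grimme, 1 M) above the separated molecules at ωB97M-V/def2-TZVP//B3LYP-D3(BJ)/def2-SVP in the gas phase.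

Next the level of theory, on unchanged geometries: with the saddle point and the minima on both sides kept as optimised at B3LYP-D3(BJ)/def2-SVP, the barrier in electronic energy above the separated molecules in the gas phase comes to -11.2 kcal/mol at B3LYP-D3(BJ)/def2-SVP, -5.4 kcal/mol at M06-2X/def2-TZVP, -8.7 kcal/mol at ωB97X-D/def2-SVP, -3.0 kcal/mol at ωB97X-D/def2-TZVP and -5.7 kcal/mol at ωB97M-V/def2-TZVP. As one shift among these, set against B3LYP-D3(BJ)/def2-SVP, ωB97X-D/def2-TZVP//B3LYP-D3(BJ)/def2-SVP raises the barrier, counted from the separated molecules, by 8.1 kcal/mol, both in electronic energy in the gas phase.

The medium remains. For the first continuum, going from the gas phase to a conductor-like polarizable continuum model of toluene at B3LYP-D3(BJ)/def2-SVP, in electronic energy, raises the barrier, counted from the separated molecules, by 2.6 kcal/mol. For the other, going from the gas phase to a conductor-like polarizable continuum model of acetonitrile at B3LYP-D3(BJ)/def2-SVP, in electronic energy, raises the barrier, counted from the separated molecules, by 4.9 kcal/mol.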